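We begin at the reactant end of the path, with two separate molecules on the board and every bond as drawn. The one on the left is `CC(=O)[C:7]#[N+:4][N-:3]C`. Read it from the acetyl end: the carbonyl carbon of that group is joined to C7, C7 carries a triple bond to N4, N4 is joined to N3, and N3 carries a methyl group. The formal charges sit side by side, plus on N4 and minus on N3. Its partner is `C[C:9]#[C:2]C=O`, a short chain with a triple bond between C9 and C2, where C9 carries a methyl group and C2 carries a formyl group. On the right of the arrow we write `CC(=O)[c:7]1[n:4][n:3](C)[c:9](C)[c:2]1C=O`.

The step drawn here, read from left to right, is a 1,3-dipolar cycloaddition of a nitrile imine to an alkyne.

Let us read the drawing atom by atom. The molecule on the right holds a ring of five atoms: C7, N4, N3, C9 and C2, going round the ring. The acetyl group is still on C7, the methyl groups are still on N3 and C9, and the formyl group is still on C2. The formal charges of N4 and N3 are gone from the right-hand drawing. Two bonds form, C7-C2 and N3-C9. C7 and N3 are the two ends of the three-atom unit C7, N4, N3, and C9 and C2 are the two atoms of the triple bond, so the board offers us two pairs to watch: C7 with C2, and N3 with C9.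

We fix our terms now. Here the level is B3LYP-D3(BJ)/def2-SVP in the gas phase, energies are told in electronic energy and a barrier is measured from the complex of the two partners, save where something else is named. The bond orders are of Wiberg's kind, in the IAO basis.

Now we walk along the path from the reactant end. Where does the transition state lie? The transition state comes at 18% of the stretch of the path in which the bonds change. We put a finger on C7 and C2, then on N3 and C9: the point at 18% of the stretch of the path in which the bonds change has an electronic energy at B3LYP-D3(BJ)/def2-SVP in the gas phase of 16.1 kcal/mol above the complex of the two partners, with 2.32 Å for C7-C2 (bond order 0.19), 2.50 Å for N3-C9 (0.15).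

How high is the barrier? The calculation gives a 16.1 kcal/mol barrier above the complex of the two partners, in electronic energy at B3LYP-D3(BJ)/def2-SVP in the gas phase. Beside it we write a 15.5 kcal/mol barrier above the complex of the two partners, in electronic energy at ωB97M-V/def2-TZVP//B3LYP-D3(BJ)/def2-SVP in the gas phase.

How far have the two forming bonds come at the transition state? Early or late is judged here by the bond orders: on average the two forming bonds have come 14% of their way at the transition state (early under 40%, late over 60%), which makes it early; the place on the way, in per cent of the stretch, is a second measure.

Now the two pairs on the board, taken in turn. Do C7-C2 and N3-C9 change together or one after the other? Along the path N3-C9 lags behind C7-C2. C7-C2 has made half of its change by 44% of the stretch of the path in which the bonds change, and N3-C9 has made half of its change by 61% of that stretch. The path has a single stage.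

We go back to C7 and C2, then to N3 and C9: the point at 51% of the stretch of the path in which the bonds change has an electronic energy at B3LYP-D3(BJ)/def2-SVP in the gas phase of 3.8 kcal/mol below the complex of the two partners, with 1.78 Å for C7-C2 (bond order 0.76), 2.19 Å for N3-C9 (0.50).

The path goes on beyond the point at 51% of that stretch: the energy there is still 93.0 kcal/mol above the minimum at the product end of the path. The calculation finds a reaction energy of -96.8 kcal/mol between the minima at the two ends of the path, in electronic energy at B3LYP-D3(BJ)/def2-SVP in the gas phase.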